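Notes to self on the allene cycloaddition. The forecaster thought first of a dipole meeting one double bond of an allene. It reasoned that the dipole is unsymmetrical, with a methyl-bearing nitrogen at one terminus and an aryl-bearing carbon at the other. The forecaster argued that the central carbon of the allene would be the natural site for the carbon terminus of the dipole. It reasoned that the aryl ring should help that carbon terminus take on a new bond. On the lengths, the forecaster expected the carbon-carbon contact to be the shorter of the two at the saddle point. It expected the nitrogen-carbon contact to be the longer one. On the energy, the forecaster judged both reactants to be reactive, so the climb should stay moderate. It reasoned that the starting complex would itself be stabilised, so the climb from it would still be positive. The forecaster pictured both new bonds as still long and both reactants as little bent. It concluded that the transition state would be early, and it thought a strongly exothermic ring closure would go with that.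

Now the structures, so that the labels are fixed. The whole step is `C[N-:2][N+:3]#[C:7]c1ccc(F)cc1.C=[C:5]=[CH2:1]>>C=[C:5]1[C:7](c2ccc(F)cc2)=[N:3][N:2](C)[CH2:1]1`. For the names used from here on, partner A is `C[N-:2][N+:3]#[C:7]c1ccc(F)cc1`, which bears N2, N3 and C7, and partner B is `C=[C:5]=[CH2:1]`, which bears C1 and C5. Reading the drawing: C7 carries the fluorophenyl ring, N2 carries the methyl group and the formal negative charge, and N3 sits between them with the formal positive charge. C5 is the middle carbon of the allene and C1 is one of its methylene ends. C7-C5 forms and N2-C1 forms, and the second methylene end of the allene stays outside the ring. The product `C=C1CN(C)N=C1c1ccc(F)cc1` is a ring of five atoms as drawn.

Geometry comes next. The reacting atoms form a ring of five atoms at the saddle point. For the carbon-carbon contact, the optimised structure has C7-C5 at 2.33 Å at the transition state. On that length: the forecast of 2.20 Å for C7-C5 came out 0.13 Å too short, which counts as a hit. For reference, the finished bond is C7-C5 at 1.48 Å at the product end of the path. The other contact is the one from nitrogen to the methylene end, and here the calculation finds N2-C1 at 2.45 Å at the transition state. The forecast of 2.55 Å for N2-C1 came out 0.10 Å too long, which counts as a hit. The finished bond here is N2-C1 at 1.46 Å at the product end of the path.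

How far has the bonding come at this point? A convention to write down once: charges are IAO charges and bond orders are Wiberg bond orders in the IAO basis, at B3LYP-D3(BJ)/def2-SVP. In bond orders, the bond order of C7-C5 at the transition state, 0.23, and that of N2-C1, 0.21, are about the same. Counted as progress, C7-C5 has covered 22% of the way to its product bond order at the transition state, and N2-C1 has covered 20% of the way to its product bond order. The bonds that were already there are worth a look too. The saddle point shows C7-N3 with a bond order of 2.05, C5-C1 with a bond order of 1.72 and N2-N3 with a bond order of 1.46. The calculation also reports a synchronicity of 0.96 at the transition state. As for the course of the path, the path runs in one stage. Turning to where the saddle point lies along it, the blind forecast that the transition state would be early holds: this is an early transition state.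

Charge flow between the two molecules is a quick entry: partner A has given up 0.06 e of charge at the transition state.

Energies are what remains. The convention for my numbers: energies are given in electronic energy at ωB97X-D/def2-TZVP//B3LYP-D3(BJ)/def2-SVP in the gas phase, unless something else is named, and a barrier is counted from the complex of the two partners. The two ends of the path are separated by a -74.7 kcal/mol reaction energy in electronic energy between the minima at the two ends of the path at ωB97X-D/def2-TZVP//B3LYP-D3(BJ)/def2-SVP in the gas phase. I also want the split of the climb into bending and binding, which is counted from the separated molecules: the 11.0 kcal/mol of electronic energy to distort partner A, the 6.8 kcal/mol of electronic energy to distort partner B and the electronic interaction energy of -12.3 kcal/mol between them add up to the barrier of 5.5 kcal/mol in electronic energy above the separated molecules at B3LYP-D3(BJ)/def2-SVP in the gas phase. Medium effects were checked on that same count, and going from the gas phase to the SMD (solvation model based on density) continuum model of acetonitrile at B3LYP-D3(BJ)/def2-SVP, in electronic energy, raises the barrier, counted from the separated molecules, by 1.6 kcal/mol. The number that I really want is the climb out of the complex, and for it the computed result is a barrier of 14.5 kcal/mol in electronic energy above the complex of the two partners at ωB97X-D/def2-TZVP//B3LYP-D3(BJ)/def2-SVP in the gas phase. On this height, the blind forecast of 12.0 kcal/mol for the barrier in electronic energy above the complex of the two partners at ωB97X-D/def2-TZVP//B3LYP-D3(BJ)/def2-SVP in the gas phase came out 2.5 kcal/mol too low.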